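Here is your molecule: `COc1n[nH]c2ncc(-c3cn(-c4c(F)c[cH:4][c:1]([NH:5][C:6](=[O:3])[c:7]5cccc(Cl)c5)c4F)nn3)cc12`. Begin at the far end, at the methoxy group. It sits on a five-membered ring with two adjacent nitrogens, one of them carrying a hydrogen, and that ring is fused to a pyridine ring. From the pyridine ring a single bond leads to a second five-membered ring, this one with three adjacent nitrogens, and the first of those nitrogens carries a benzene ring. Two fluorines flank that bond. Walk around the benzene ring and you reach C1, which has C4 on one side and a fluorine-bearing carbon on the other. C1 holds N5, and N5 carries H5 and C6. C6 holds O3 as a carbonyl and leads through C7 to a last benzene ring, which bears a chlorine.

The motion is a rotation around the bond from carbon to nitrogen in an N-aryl amide. On one end of C6-N5 you have O3 and C7, and on the other you have C1 and H5. The origin of both energies and geometries is a neural network potential, OrbMol v2. Your drawing gives atoms and bonds, and the shape along the path is still open, so let us ask.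

Which atom faces O3 at each end of the path? C1 and H5 trade places: C1 is on the side of O3 at the start, H5 at the end. How far does the turn travel? The torsion angle O3-C6-N5-H5 is about 170° at the start, 67° at the transition state and about 5° at the end. The dihedral angle O3-C6-N5-C1 passes from about 0° at the start to -62° in the transition structure and to about -160° at the end. And midway, where do those two atoms go? At the transition state C1 and H5 straddle the carbonyl plane and lean toward O3.

What happens to the turning bond itself? At the transition state C6-N5 reads 1.45 Å; it is 1.37 Å at the start and 1.38 Å at the end. Does N5 keep its three bonds in one plane? The sum of the three bond angles at N5 moves from 360° through about 340° in the transition state to 359°. Does the turn stay on one bond? The group joined through C1-N5 turns as well, and the twist about C1-N5 (zero when flat) reads about 35° at the transition state, against about 5° at the start and about 40° at the end. A turn about C6-C7 comes with the motion, and C6-C7 moves from 1.50 Å through 1.49 Å in the transition structure to 1.50 Å.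

The potential mimics ωB97M-V with def2-TZVPD. Now, what does the journey cost you?

Numbers mean gas-phase electronic energy, measured from the first minimum. From the start, the path climbs over a barrier of 14.1 kcal/mol. The path was followed from a single initial conformer. The second minimum sits 3.7 kcal/mol above the first, and the end faces a barrier of 10.4 kcal/mol for the way back. Just one of the two ways over the top was followed.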